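Student: Which number do I quote as the barrier of this step?

Tutor: Look at the bonds in `C[Si](C)(C)C[C:4]#[N+:3][CH-:6][C:7](C)=[CH2:9]>>C[Si](C)(C)C[C:4]1=[N:3][CH:6]=[C:7](C)[CH2:9]1`: C4-C9 is the new bond, and no bond breaks. C6-C7 rises to a double bond, N3-C4 drops from a triple to a double bond, and C7-C9 drops to a single bond. The drawn product carries a five-membered ring. The step drawn here, read from left to right, is a 1,5-electrocyclisation of a C-vinyl nitrile ylide. One saddle point lies between these two structures, and the questions about it are plain ones. How high is it? In which kind of energy is its height given? From which point does the count start?

Let us fix a convention before any number: unless the sentence names something else, read every energy as electronic energy at ωB97M-V/def2-TZVP on geometries from B3LYP-D3(BJ)/def2-SVP in the gas phase and every barrier as measured from the reactant at its lowest located minimum. In that convention, the step has a barrier of 9.5 kcal/mol at ωB97M-V/def2-TZVP//B3LYP-D3(BJ)/def2-SVP in the gas phase, in electronic energy, above the reactant at its lowest located minimum.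

Now walk through the kinds of energy one at a time, beginning from this bare electronic value. The first correction is the zero-point energy, and with it the step has a barrier of 8.9 kcal/mol at ωB97M-V/def2-TZVP//B3LYP-D3(BJ)/def2-SVP in the gas phase, in electronic energy with zero-point energy, above the reactant at its lowest located minimum. The enthalpy of activation is the heat taken up at constant pressure in going from the reactant to the transition state. For this step the calculation finds a barrier of 8.5 kcal/mol at ωB97M-V/def2-TZVP//B3LYP-D3(BJ)/def2-SVP in the gas phase, in enthalpy, above the reactant at its lowest located minimum.

Free energy comes after that, in its plain harmonic form, and the step shows a barrier of 9.0 kcal/mol at ωB97M-V/def2-TZVP//B3LYP-D3(BJ)/def2-SVP in the gas phase, in free energy (harmonic, 1 atm), above the reactant at its lowest located minimum. With the low modes treated after Grimme, the step has a barrier of 9.1 kcal/mol at ωB97M-V/def2-TZVP//B3LYP-D3(BJ)/def2-SVP in the gas phase, in free energy (low modes after Grimme, 1 atm), above the reactant at its lowest located minimum. Then the standard state changes, and the two free energies stand at a barrier of 9.0 kcal/mol at ωB97M-V/def2-TZVP//B3LYP-D3(BJ)/def2-SVP in the gas phase, in free energy (harmonic, 1 M), above the reactant at its lowest located minimum and a barrier of 9.1 kcal/mol at ωB97M-V/def2-TZVP//B3LYP-D3(BJ)/def2-SVP in the gas phase, in free energy (low modes after Grimme, 1 M), above the reactant at its lowest located minimum. Going from electronic energy to free energy (low modes after Grimme, 1 M) at B3LYP-D3(BJ)/def2-SVP in the gas phase moves the barrier, counted from the reactant at its lowest located minimum, by 0.4 kcal/mol: the two values count as about the same.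

From where is all of this counted? Each of those values starts at the reactant at its lowest located minimum. The minimum at the reactant end of the path is a starting point of its own. Counted from there, the step has a barrier of 9.1 kcal/mol at ωB97M-V/def2-TZVP//B3LYP-D3(BJ)/def2-SVP in the gas phase, in electronic energy, above the minimum at the reactant end of the path.

Where does the step lead? The step shows a reaction energy of -41.0 kcal/mol at B3LYP-D3(BJ)/def2-SVP in the gas phase, in electronic energy, between the minima at the two ends of the path. The step has a reaction energy of -48.8 kcal/mol at ωB97M-V/def2-TZVP//B3LYP-D3(BJ)/def2-SVP in the gas phase, in electronic energy, between the minima at the two ends of the path.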